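`C/[N+:5]([O-:8])=[CH:9]/C1CC1.FC[C:1]#[CH:7]>>C[N:5]1[O:8][CH:7]=[C:1](CF)[C@@H:9]1C1CC1`

`C/[N+:5]([O-:8])=[CH:9]/C1CC1.FC(F)C[C:1]#[CH:7]>>C[N:5]1[O:8][CH:7]=[C:1](CC(F)F)[C@H:9]1C1CC1`

The two reactions drawn here belong to one class: read from left to right, each is a 1,3-dipolar cycloaddition of a nitrone to an alkyne.

The single change between the two structures is on the alkyne's side chain: in the fluoro member, the methylene carbon attached to C1 carries a fluorine atom, and in the difluoromethyl member, that methylene carbon carries a difluoromethyl group. The nitrone is the same in both members. N5 bears the positive charge and a methyl group, and it is double-bonded to C9, which carries one hydrogen and a cyclopropyl ring. O8, attached to N5, bears the negative charge. The alkyne is terminal in both: C7 carries a hydrogen, and C1 carries the side chain. Two bonds form, C9-C1 and O8-C7. C9-N5 drops to a single bond, C1-C7 ends up as a double bond, and no bond breaks as drawn. The changed group stands on no reacting atom and on no atom next to the nitrone's atoms: the methylene carbon lies between it and C1, and C1 is the alkyne end that bonds to C9. Each product is a neutral ring of five atoms, N5, O8, C7, C1 and C9, with its double bond between C1 and C7, the methyl group on N5, the cyclopropyl ring on C9 and the side chain on C1.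

Two barriers that lie 1.0 kcal/mol or less apart count as too close to call; one set of geometries, from B3LYP-D3(BJ)/def2-SVP, serves both levels; the zero of both barriers is the separated molecules; electronic energy and the gas phase apply to every barrier here.

At B3LYP/def2-SVP one finds a barrier of 11.8 kcal/mol for the fluoro member and of 16.6 kcal/mol for the difluoromethyl member; between the two lies a gap of 4.8 kcal/mol, the fluoro member being the lower.

The barriers at B3LYP-D3(BJ)/def2-SVP are 3.8 kcal/mol for the fluoro member and 7.7 kcal/mol for the difluoromethyl member, a gap of 3.9 kcal/mol with the fluoro member as the lower.

From B3LYP/def2-SVP to B3LYP-D3(BJ)/def2-SVP the fluoro member's barrier moves by -8.0 kcal/mol and the difluoromethyl member's by -8.9 kcal/mol; the gap, the difluoromethyl member's barrier less the fluoro member's, goes from +4.8 kcal/mol to +3.9 kcal/mol: a move of 0.9 kcal/mol.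

With 266 pairs of 274 reactions of this class counted, the median size of a barrier's move is 7.4 kcal/mol, that of a gap's move 0.6 kcal/mol; 1.1 kcal/mol or less is the move of eight gaps in ten; counted over the 181 pairs whose gap is called at B3LYP/def2-SVP: the same order at B3LYP-D3(BJ)/def2-SVP in 157, the other order in 2, too close to call in 22; this pair is one of those counted.

Where a further pair of the class comes in, the gap at B3LYP-D3(BJ)/def2-SVP is usually found within 1.1 kcal/mol of the gap at B3LYP/def2-SVP; the barriers themselves move at least twice as far: 7.4 kcal/mol in the median against 0.6 kcal/mol; these numbers leave aside how near either level comes to the truth.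

This pair's gap moves by 0.9 kcal/mol, within the allowance of 1.1 kcal/mol; and the order stands: the lower barrier is the fluoro member's at B3LYP/def2-SVP and at B3LYP-D3(BJ)/def2-SVP.

How often such an estimate holds was counted on some computed cases of the class; for further cases it may hold less often.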